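`CN1[CH2:8][CH:1]=[C:4](c2ncco2)[CH2:6]1`

Start with the reacting carbons. C8 and C6 are both methylene groups, and both are bonded to the ring nitrogen, which carries a methyl group. C6 is bonded to C4, and C4 bears an oxazole ring, attached through the oxazole carbon that stands between its nitrogen and its oxygen. C8 is bonded to C1, a vinylic carbon with one hydrogen, and C1 and C4 are the two ends of the ring's double bond. The step as drawn: `CN1[CH2:8][CH:1]=[C:4](c2ncco2)[CH2:6]1>>Cn1[cH:8][cH:1][c:4](-c2ncco2)[cH:6]1.[H][H]`. The step drawn here, read from left to right, is a loss of dihydrogen from a five-membered ring (a 1,4-elimination across the ring).

On the left stands one molecule, a dihydropyrrole with the methyl group on nitrogen and the oxazole on C4. On the right stand two molecules: the pyrrole that this ring becomes, and dihydrogen. The one new bond is H8-H6, between two atoms that sit on different carbons on the left. Two bonds break, H8-C8 and C6-H6. Of the four hydrogens on C8 and C6, H8 and H6 are the pair that is lost, one from each carbon, and C8 and C6 each carry one hydrogen in the pyrrole. Within the ring, C8-C1 rises to a double bond, C4-C6 rises to a double bond, and C1-C4 drops to a single bond. The oxazole-bearing C4 is thus an end of the C4-C6 double bond on the right.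

The level is B3LYP-D3(BJ)/def2-SVP in the gas phase, for geometries and harmonic frequencies too; in this class one molecule becomes two; the two reaction energies told here are taken between the separate, relaxed molecules of the two sides, as the product side's energy less the reactant side's; 298.15 K, every species an ideal gas at 1 atm. This step's reaction energy is 3.9 kcal/mol in electronic energy and -10.9 kcal/mol in free energy: a correction of -14.8 kcal/mol. -9.1 kcal/mol is the entropy term by itself: splitting one molecule into two trades vibration for translation and rotation; the remaining -5.7 kcal/mol of the correction comes from zero-point energy and thermal enthalpy. Class aside, over 8,144 computed steps in which one molecule becomes two, none larger than 24 non-hydrogen atoms, around a median of -15.1 kcal/mol, four in five of the corrections lie from -17.1 kcal/mol to -13.3 kcal/mol; without a class to go by, the estimate is the electronic reaction energy less 15.1 kcal/mol, give or take 2.0 kcal/mol. That margin comes from the steps counted, most of which lose a small molecule, and does not hold for every class: many steps that split a molecule take off about 18 kcal/mol. Within the class, over 210 counted steps, the correction has its median at -14.7 kcal/mol; -15.8 kcal/mol to -14.0 kcal/mol holds four of five; the step told here stands inside that range. The finer rule puts the reaction energy in free energy of a further step of the class at its electronic reaction energy less 14.7 kcal/mol, margin 1.1 kcal/mol, as far as that range reaches from the median; such a margin covers the correction alone and says nothing of how accurate either reaction energy is. The coarser rule, worked on this step, gives -11.2 kcal/mol where the calculation has -10.9 kcal/mol: 0.3 kcal/mol apart, inside the coarser rule's margin of 2.0 kcal/mol. The class's rule yields 3.9 kcal/mol less 14.7 kcal/mol, that is -10.8 kcal/mol, and leaves 0.1 kcal/mol to the computed -10.9 kcal/mol: inside the class's margin of 1.1 kcal/mol; here the class's rule comes nearer.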